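Student: How would I estimate the barrier and the reaction energy when this amide splits into an alkene and formamide?

Here is the problem as it is set. The reaction is `C[CH:6](C)[C:7](C)(C)[C:8](N)=O>>C[C:6](C)=[C:7](C)C.N[CH:8]=O`. Wanted are the barrier above the reactant and the reaction energy.

The energies are electronic energies at B3LYP-D3/TZVP in the gas phase, each side as the set optimised it, each molecule on its own: the energies and the saddle point come from the RGD1 data set, which assigned the saddle point to this reaction with a trained classifier and reports no path followed from it at a DFT level. Ours are the bond orders (Wiberg, IAO basis) and the IAO charges, at B3LYP-D3(BJ)/def2-SVP on the set's geometries.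

Begin with the drawn structures. In the reactant, H6 sits on C6, and C6 is bonded to C7, which carries two methyl groups and the amide carbon C8. In the products, the former H6 is bonded to C8, and C6 and C7 share a double bond. So C8-H6 forms, C6-H6 breaks, C7-C8 breaks, and C7-C6 rises to a double bond. The reacting atoms C6, C7, C8 and H6 form a ring of four atoms at the transition state.

How high should such a ring lie? The forecaster reasoned that a hydrogen bridging two carbons beside a breaking carbon-carbon bond overlaps poorly, so that the barrier should be very high. It expected the fully substituted alkene and a carbamoyl fragment steadied by its amino and carbonyl groups to bring the value toward the bottom of its range. For the geometry, the forecaster pictured the carbamoyl fragment detaching and swinging round to collect H6. It therefore expected C7-C8 to be strongly stretched, and it expected C6-H6 to be stretched to a smaller degree, with the hydrogen closer to its original carbon.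

Now the computed energies. The calculation gives a barrier above the reactant that comes to 92.8 kcal/mol. On that height: the blind forecast of 86.0 kcal/mol for the barrier lies 6.8 kcal/mol under the calculated value. The two sides differ by a reaction energy of 22.6 kcal/mol. For the way back there is a reverse barrier above the separate products that comes to 70.2 kcal/mol.

Next, the shape of the ring. The optimised saddle point has lengths of 1.24 Å for C8-H6 and 1.63 Å for C6-H6 and 1.76 Å for C7-C8 at the transition state. The forecast of 2.30 Å for C7-C8 is 0.54 Å longer than the calculated value. For the bond to hydrogen, the forecast of 1.36 Å for C6-H6 is 0.27 Å shorter than the calculated value. How far has each bond come? In bond order, C6-H6 has made 75% of its change in bond order, and C7-C8 has made 31% of its change in bond order. For the new bond, C8-H6 has made 67% of its change in bond order.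

The answer: a barrier of 92.8 kcal/mol above the reactant at B3LYP-D3/TZVP; a reaction energy of 22.6 kcal/mol at B3LYP-D3/TZVP.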